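A: Every bond stays in place across this step, and start and end carry one drawing, with the same atoms joined in the same sequence. The step, each time, is a rotation about the bond linking two aromatic rings, through the plane.

B: Let us name where our geometries come from before we open the structures. Both geometries and energies rest on a neural network potential, OrbMol v2.

A: Here is the first, `Cn1c(C(=O)NC2CCCCCC2)[n:4][c:5](-[c:6]2[cH:7]cc(Cl)c[c:8]2[Cl:3])[c:2]1-[c:1]1ccc(Cl)cc1`, compound P. Its core is an imidazole with a methyl group on nitrogen and an amide whose nitrogen holds a saturated carbocycle, and C6-C5 joins that core to a chlorinated phenyl ring. Around C6-C5 of compound P, C7 bears a hydrogen, C8 bears a chlorine, N4 is bare and C2 bears an aryl ring. C2-C1 of compound P turns as well on the way.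

B: Next comes `CS(=O)(=O)Nc1cc[c:15](-[c:13]2cc(C(F)F)[n:14][n:12]2-[c:9]2[cH:10]ccc[c:16]2Cl)cc1`, compound Q. It is a pyrazole with a difluoromethyl group on carbon, and N12-C9 joins a ring nitrogen to a chlorophenyl ring. Of the four atoms beside the axis of compound Q, C16 bears a chlorine, C10 bears a hydrogen, C13 bears an aryl ring and N14 is bare. That neighbouring aryl ring holds a methanesulfonamide group at its far end. The group joined through C15-C13 of compound Q turns as well.

A: Last is `N#[C:25][c:24]1c(=O)n(CCO)n[c:22](-[c:21]2ccccc2Cl)[c:23]1-[c:19]1[cH:17]ccc[c:20]1Cl`, compound R. Its core is a pyridazinone with a hydroxyethyl chain on nitrogen, and C23-C19 joins that core to a chlorophenyl ring. Of the four atoms beside the axis of compound R, C24 bears a cyano group, C22 bears an aryl ring, C20 bears a chlorine and C17 bears a hydrogen. C22-C21 of compound R turns as well on the way.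

B: How do the barriers rank?

A: Take the passages in turn before the energies. In the flat form of compound P C8 lines up with N4, and C7 with C2. At the transition state the twist about C6-C5 of compound P comes to 0°; it is about 60° in the first minimum and about 60° in the second minimum. Where C8 of compound P passes N4, Cl3···N4 closes to 2.91 Å in the transition structure.

B: The pyrazole goes next. In the flat form of compound Q C13 lines up with C10, and N14 with C16. The angle between the two ring planes of compound Q moves from about 75° through 0° in the transition state to about 75°. On the edge where C13 of compound Q faces C10, the closest contact at the transition state is C15···H10 at 2.20 Å.

A: The pyridazinone completes the set. Going through the plane brings C24 of compound R past C17 and C22 past C20. The twist about C23-C19 of compound R reads 11° in the transition state, against about 75° in the first minimum and about 70° in the second minimum. On the edge where C24 of compound R faces C17, the closest contact at the saddle point is C25···H17 at 2.10 Å.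

B: Now the energies. The measure is gas-phase electronic energy, from the starting form.

A: The calculation shows a climb of 5.0 kcal/mol to the saddle point for compound P. A single starting conformer stands behind each barrier.

B: It then gives a barrier of 12.4 kcal/mol for compound Q and a saddle point 29.3 kcal/mol above the start for compound R.

A: Now compare the ends of each step. End minus start of compound P is 0.0 kcal/mol, too little to call one the lower. The end of compound Q lies at 0.0 kcal/mol against the start, which counts as level. End minus start of compound R is 0.8 kcal/mol, too little to call one the lower.

B: Here is the answer to my question. The barriers rise in the order compound P, compound Q, compound R.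

A: Read that sequence beside the whole drawings. These molecules differ in more than the groups beside the axis.

B: One note on the paths themselves. A single transition state was located per molecule, and others may exist.

A: One line on the method remains. The potential mimics ωB97M-V in def2-TZVPD.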